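On seeing `c1cc[c:9]([Cl:2])nc1-c1nc(NC2CCC(CC2)(F)F)nc(n1)NC1CCC(F)(F)CC1.C[S-:1]>>c1c(n[c:9](cc1)[S:1]C)-c1nc(nc(n1)NC1CCC(CC1)(F)F)NC1CCC(F)(CC1)F.[Cl-:2]`, the forecaster thought of the pyridine nitrogen next to C9, which should take up negative charge. What happens here is an attack by an anionic nucleophile on a halogen-bearing aromatic carbon. The drawing reads plainly enough for a working chemist: a chloropyridine joined to a triazine ring, and that triazine carries two amino nitrogens, each on a difluorocyclohexane ring. The methanethiolate has its negative charge on sulfur. In this step C9-S1 forms and C9-Cl2 breaks, and the chlorine comes away as chloride.

The forecaster reasoned that the triazine should pull charge through the ring as well, and that its two amino groups should blunt this somewhat. With one ring nitrogen and a good leaving group, it expected a single concerted displacement and no stable addition intermediate. The forecaster judged the thiolate to be a soft, well stabilised nucleophile of only moderate strength. It expected that the charge would have to move into the ring and onto the departing chlorine in the gas phase, with nothing around to help. The two partners should also be held together by contacts between the anion and acidic hydrogens, such as the amino hydrogens, and part of that hold should be lost at the saddle point. From these points the forecaster judged how high the barrier should be. For the geometry, it pictured sulfur's large radius and the concerted character giving substantial but incomplete bonding to both atoms. The forecaster expected C9-Cl2 to be stretched and C9-S1 to stay somewhat longer than in the product.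

Both geometries and energies were produced by OrbMol v2, which is a neural network potential. For this step, gas-phase free energy (298 K, 1 atm, low modes treated after Grimme) is meant, counted from the partners' complex. Balancing the two sides, the calculation shows a -27.7 kcal/mol reaction energy, from the first minimum to the last, with the products together as one complex. The climb comes out as a 13.2 kcal/mol barrier. The blind guess of 18.0 kcal/mol for the barrier lay 4.8 kcal/mol too high. The start is one located arrangement of the partners, in one conformer, which need not be the lowest.

Now the geometry. GFN2-xTB yielded the Wiberg bond orders and the charges. On the sulfur side, the computed structure carries a bond order of 0.39 for C9-S1 at the saddle point. Its geometry has C9-S1 of length 1.77 Å at the product end and C9-S1 at 2.36 Å at the saddle point. The guess of 2.15 Å for C9-S1 lay 0.21 Å too short. The chlorine side carries a bond order of 0.88 for C9-Cl2. Here the optimised structures have C9-Cl2 at 1.75 Å at the path's reactant end and C9-Cl2 at 1.80 Å at the saddle. The guess of 2.05 Å for C9-Cl2 proved 0.25 Å too long. The potential imitates ωB97M-V/def2-TZVPD. A fit to DFT on related steps lowered the energy of the saddle point by three tenths of a kcal/mol.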